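`C[C:8]1(C)[CH:5]=[CH:4][C:3](c2ccccc2F)=[CH:2][S:6]1>>C[C:8](C)=[CH:5]/[CH:4]=[C:3](/c1ccccc1F)[CH:2]=[S:6]`

`CC[C:3]1=[CH:2][S:6][C:8](C)(C)[CH:5]=[CH:4]1>>CC/[C:3]([CH:2]=[S:6])=[CH:4]/[CH:5]=[C:8](C)C`

Taken from left to right as drawn, each of the two reactions is a six-electron ring opening of a 2H-thiopyran, in which the bond from sulfur to the saturated ring carbon breaks, to an open-chain thiocarbonyl compound with a cis middle double bond.

What stays the same in both reactions is the frame: the atoms S6, C2, C3, C4, C5 and C8 in that sequence, with two methyl groups on C8. On the left-hand side of the 2-fluorophenyl member and of the ethyl member alike stands a six-membered ring with one sulfur atom in it. On the right-hand side of each stands an open chain, with sulfur at one end and the two methyl groups at the other. The change in bonds is the same for both members. S6-C8 breaks, and that opens the ring. S6-C2 rises to a double bond, and so do C4-C3 and C8-C5. C3-C2 drops to a single bond, and so does C5-C4. The one group that differs stands on C3. The 2-fluorophenyl member carries there a benzene ring with fluorine on the carbon next to the point of attachment, and the ethyl member carries a two-carbon chain joined through its methylene end. C3 is itself an atom whose bonds change: on the left-hand side the group sits on an end of the double bond C3-C2, and on the right-hand side on an end of the double bond C4-C3. Between C3 and S6 lies C2, and between C3 and C8 lie C4 and C5.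

The four numbers rest on the structures optimised at B3LYP-D3(BJ)/def2-SVP, on which the harmonic frequencies are computed at the same level; either member's reaction energy is a difference between the reactant and the product, each at its lowest located minimum: right-hand side less left-hand side; the level B3LYP-D3(BJ)/def2-SVP and the gas phase are common to the four reaction energies; lower means more negative or less positive, and a lower member is named only where the two differ by more than 1.0 kcal/mol; the conditions behind a free energy are an ideal gas at 1 atm for each molecule, and 298.15 K. In electronic energy the reaction energy of the 2-fluorophenyl member is 13.5 kcal/mol and that of the ethyl member 10.5 kcal/mol; the difference comes to 3.0 kcal/mol, and the lower value belongs to the ethyl member. In free energy the 2-fluorophenyl member shows a reaction energy of 10.2 kcal/mol, the ethyl member one of 7.7 kcal/mol: a difference of 2.5 kcal/mol, and the ethyl member lies lower. The difference, the ethyl member's reaction energy less the 2-fluorophenyl member's, is what a formal exchange would cost or give: the ethyl member's reaction forwards together with the 2-fluorophenyl member's backwards. On going from electronic energy to free energy the reaction energy of the 2-fluorophenyl member shifts by -3.3 kcal/mol, the one of the ethyl member by -2.8 kcal/mol; the difference between the two changes by 0.5 kcal/mol, from -3.0 kcal/mol to -2.5 kcal/mol. The count for this class covers 222 pairs built from 205 reactions: one reaction energy shifts by 2.8 kcal/mol and a pair's difference by 0.3 kcal/mol (median sizes); in eight pairs out of ten the difference changes by 0.6 kcal/mol at most; a lower member can be named in electronic energy in 181 pairs: in free energy the same member is lower in 171, the other in none, and the call is too close in 10; the pairs counted for the class include this pair. In the case of one more pair from this class, no correction is applied: the difference in electronic energy is taken over in free energy, and eight times out of ten that misses by 0.6 kcal/mol or less; the lower member stays the lower in 171 of 181 pairs that can be ranked; for a single reaction energy the median shift is 2.8 kcal/mol: at least twice a difference's 0.3 kcal/mol; the 0.6 kcal/mol reflects how the differences scatter, not how accurate the harmonic treatment is. In this pair the difference changes by 0.5 kcal/mol, within the rule's 0.6 kcal/mol; in electronic energy as in free energy, the lower reaction energy belongs to the ethyl member.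

How often such an estimate holds was counted on some computed cases of the class; for further cases it may hold less often.

B3LYP-D3(BJ)/def2-SVP puts the electronic reaction energies too low: on the same geometries ωB97M-V/def2-TZVP gives +18.7 kcal/mol for the 2-fluorophenyl member and +17.5 kcal/mol for the ethyl member. In free energy, by the same corrections as above, they become +15.4 kcal/mol for the 2-fluorophenyl member and +14.7 kcal/mol for the ethyl member, so there the two reaction energies are too close to rank.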